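`COC(=O)[N-:6]/[N+:5](C)=[N:9]/C.N#CC[CH:3]=[CH2:1]`

Notes to self. N6 carries a methoxycarbonyl group, N5 and N9 carry one methyl each, C3 carries a cyanomethyl group, and C1 is a bare methylene end, all as drawn in `COC(=O)[N-:6]/[N+:5](C)=[N:9]/C.N#CC[CH:3]=[CH2:1]>>COC(=O)[N:6]1[N:5](C)[N:9](C)[C@@H:3](CC#N)[CH2:1]1`. As drawn, from left to right, this step is a 1,3-dipolar cycloaddition of an azimine to an alkene. N9-C3 and N6-C1 are the two new bonds. N9-N5 drops to a single bond, and C3-C1 drops to a single bond. The product as drawn holds a five-membered ring. The transition state here is endo, with cyanomethyl as the reference group.

From these structures the forecaster expected a fairly reactive dipole, with a weak nitrogen-nitrogen pi system that was easily sacrificed. It judged the alkene unactivated, with no conjugation at the double bond. The forecaster reasoned that two strong carbon-nitrogen sigma bonds would replace a carbon-carbon pi bond and the delocalized azimine pi system. It expected a clearly downhill step, yet it expected less gain than for carbon-rich dipoles. The forecaster thought the three adjacent nitrogen lone pairs in the product would cost energy, and it thought the lost conjugation at N6 should cost energy too.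

Now the numbers, and the convention: what follows is electronic energy at ωB97M-V/def2-TZVP on geometries from B3LYP-D3(BJ)/def2-SVP in the gas phase wherever nothing else is named, with each barrier counted from the separated molecules. The calculation has a 12.0 kcal/mol barrier in electronic energy above the separated molecules at ωB97M-V/def2-TZVP//B3LYP-D3(BJ)/def2-SVP in the gas phase. The blind forecast of 18.0 kcal/mol for the barrier in electronic energy above the separated molecules at ωB97M-V/def2-TZVP//B3LYP-D3(BJ)/def2-SVP in the gas phase came out 6.0 kcal/mol too high.

Next, the kind of energy. Zero-point energy is the vibrational energy that a molecule keeps even at absolute zero. With it included, the step has a 13.7 kcal/mol barrier in electronic energy with zero-point energy above the separated molecules at ωB97M-V/def2-TZVP//B3LYP-D3(BJ)/def2-SVP in the gas phase. Enthalpy comes next, with a 12.9 kcal/mol barrier in enthalpy above the separated molecules at ωB97M-V/def2-TZVP//B3LYP-D3(BJ)/def2-SVP in the gas phase. Free energy brings a 27.3 kcal/mol barrier in free energy (harmonic, 1 atm) above the separated molecules at ωB97M-V/def2-TZVP//B3LYP-D3(BJ)/def2-SVP in the gas phase. The Grimme treatment of the low modes gives a 27.8 kcal/mol barrier in free energy (low modes after Grimme, 1 atm) above the separated molecules at ωB97M-V/def2-TZVP//B3LYP-D3(BJ)/def2-SVP in the gas phase. A change of standard state gives a 25.4 kcal/mol barrier in free energy (harmonic, 1 M) above the separated molecules at ωB97M-V/def2-TZVP//B3LYP-D3(BJ)/def2-SVP in the gas phase. Both changes at once give a 25.9 kcal/mol barrier in free energy (low modes after Grimme, 1 M) above the separated molecules at ωB97M-V/def2-TZVP//B3LYP-D3(BJ)/def2-SVP in the gas phase.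

Now the other starting point. That count comes to a 23.4 kcal/mol barrier in electronic energy above the complex of the two partners at ωB97M-V/def2-TZVP//B3LYP-D3(BJ)/def2-SVP in the gas phase. Its free-energy version is a 26.0 kcal/mol barrier in free energy (low modes after Grimme, 1 M) above the complex of the two partners at ωB97M-V/def2-TZVP//B3LYP-D3(BJ)/def2-SVP in the gas phase. The distance between the two zeros comes next, at the geometry level. Counted from the complex of the two partners the barrier in electronic energy at B3LYP-D3(BJ)/def2-SVP in the gas phase is 14.2 kcal/mol higher than counted from the separated molecules. One caution: in a basis of this size each partner borrows the other's basis functions once the two are close, which lowers the complex and the transition state by a few kcal/mol against the separated molecules (basis-set superposition).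

Last, where the step leads. The path has a reaction energy of -27.4 kcal/mol in electronic energy between the minima at the two ends of the path at ωB97M-V/def2-TZVP//B3LYP-D3(BJ)/def2-SVP in the gas phase. It also shows a reaction energy of -24.6 kcal/mol in electronic energy between the minima at the two ends of the path at B3LYP-D3(BJ)/def2-SVP in the gas phase. The step has a reaction energy of -45.3 kcal/mol in electronic energy between the separate, relaxed molecules of the two sides at ωB97M-V/def2-TZVP//B3LYP-D3(BJ)/def2-SVP in the gas phase. The blind forecast of -30.0 kcal/mol for the reaction energy in electronic energy between the separate, relaxed molecules of the two sides at ωB97M-V/def2-TZVP//B3LYP-D3(BJ)/def2-SVP in the gas phase came out 15.3 kcal/mol too high.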